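`CS[C:7](=[S:9])[O:3][C:6](C)(C)[CH2:5]c1ccco1>>CS[C:7]([SH:9])=[O:3].C[C:6](C)=[CH:5]c1ccco1`

`CS[C:7](=[S:9])[O:3][C:6](C)(C)[CH2:5]COC(C)=O>>CS[C:7]([SH:9])=[O:3].CC(=O)OC[CH:5]=[C:6](C)C`

One class holds both reactions shown: taken from left to right as drawn, either one is a Chugaev elimination.

One change separates the two: the group on C5 is a 2-furyl ring in the 2-furyl member and an acetoxymethyl group in the acetoxymethyl member. Left-hand side, for each member: one molecule. C7 carries a methylthio group, a double bond to S9 and a single bond to O3. O3 leads to C6, which bears two methyl groups and is joined to C5, and C5 holds H5. Right-hand side, for each member: two molecules. One is the same molecule in both members, with the former H5 on S9 and a double bond from C7 to O3. The other is an alkene built on C5 and C6. Bond changes, once for both members: H5-S9 forms, while H5-C5 and C6-O3 break. C5-C6 rises to a double bond, O3-C7 rises to a double bond, and C7-S9 drops to a single bond. Now the varied group. On the left-hand side it sits directly on C5, an atom whose bonds change. On the right-hand side it is on C5 of the alkene, at one end of the new double bond.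

The level B3LYP-D3(BJ)/def2-SVP and electronic energy are common to the four reaction energies; for both members the reaction energy is taken between the separate, relaxed molecules of the two sides, right-hand side less left-hand side; structures are not part of the comparison: reactants and products are the gas-phase ones in both media; reaction energies are ranked with their signs, the more negative being the lower, and not ranked at 1.0 kcal/mol or less apart.

The reaction energies in the gas phase are 11.1 kcal/mol (the 2-furyl member) and 15.9 kcal/mol (the acetoxymethyl member); the difference comes to 4.8 kcal/mol, and the lower value belongs to the 2-furyl member.

For the reaction energy in a conductor-like polarizable continuum model of acetonitrile the calculation returns 9.2 kcal/mol for the 2-furyl member and 15.1 kcal/mol for the acetoxymethyl member; the 2-furyl member's reaction energy is the lower of the two, by 5.9 kcal/mol.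

Run the acetoxymethyl member's reaction forwards and the 2-furyl member's backwards, on paper: the energy of that exchange is the acetoxymethyl member's reaction energy less the 2-furyl member's.

The 2-furyl member's reaction energy shifts by -1.9 kcal/mol between the gas phase and the conductor-like model of acetonitrile; the acetoxymethyl member's shifts by -0.8 kcal/mol; the difference reads +4.8 kcal/mol in the gas phase and +5.9 kcal/mol in the conductor-like model of acetonitrile and so changes by 1.1 kcal/mol.

For this class the count runs over 124 pairs, which draw on 141 reactions: 0.6 kcal/mol is the median size of a difference's change, 1.2 kcal/mol that of a reaction energy's shift; in eight pairs out of ten the change is 1.2 kcal/mol or less; of 96 pairs with a lower member in the gas phase, that member is still the lower in the conductor-like model of acetonitrile in 84, the other one in none, and the call is too close in 12; this pair is one of the pairs counted for the class.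

If a further pair from the class is to be judged, estimate the difference in the conductor-like model of acetonitrile by the one in the gas phase; eight times out of ten the two lie within 1.2 kcal/mol; of the 96 ranked pairs the ranking survives in 84; a difference changes by 0.6 kcal/mol in the median, a reaction energy on its own shifts by 1.2 kcal/mol: at least twice as much; the accuracy of the continuum model is not what these counts test.

This pair's own difference changes by 1.1 kcal/mol between the two settings, within the rule's 1.2 kcal/mol; in the gas phase as in the conductor-like model of acetonitrile, the lower reaction energy belongs to the 2-furyl member.

How often such an estimate holds was counted on some computed cases of the class; for further cases it may hold less often.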